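Draw the phenyl member, `C[C@@H:8]1[C:2](=O)[O:7][CH2:3][CH:6]=[C:5]1c1ccccc1`, and the working parts are easy to spot: C8 carries a methyl group, C2 is the carbonyl carbon, O7 is the ring oxygen, C3 is a methylene, and C5 and C6 are the alkene carbons, with C5 joined to C8 and bearing the phenyl group. The ring as drawn has six atoms. In that member the change is `C[C@@H:8]1[C:2](=O)[O:7][CH2:3][CH:6]=[C:5]1c1ccccc1>>C/[CH:8]=[C:5](/c1ccccc1)[CH:6]=[CH2:3].O=[C:2]=[O:7]`. Every member does the same thing: C8-C2 and C3-O7 break, carbon dioxide leaves, C5-C6 drops to a single bond, and C8-C5, C6-C3 and C2-O7 each rise to a double bond.

Only the group on C5 changes from member to member. It sits directly on an alkene carbon next to C8, and that carbon ends up inside the diene. Two members carry an aryl ring there, the phenyl member and the 4-methoxyphenyl member, `COc1ccc(C2=CCOC(=O)[C@@H]2C)cc1`. Two carry a halogen, the chloro member, `C[C@@H]1C(=O)OCC=C1Cl`, and the fluoro member, `C[C@H]1C(=O)OCC=C1F`. The remaining two attach through a carbon outside any ring, the trifluoromethyl member, `C[C@@H]1C(=O)OCC=C1C(F)(F)F`, and the methoxycarbonyl member, `COC(=O)C1=CCOC(=O)[C@@H]1C`.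

The forecaster pictured the ring carbons that end up in the diene as somewhat electron-poor at the top of the barrier. It reasoned that groups able to spread out such character should make the climb easier. The forecaster expected that the aryl groups would do this best, and that the para donor would put the 4-methoxyphenyl member lowest with the phenyl member just above. Chlorine was thought to come next, on the strength of its lone pairs. The methoxycarbonyl group would conjugate with the forming diene, but it should also accept electrons and steady the reactant alkene, which would leave it in the middle. Fluorine was expected to stand above chloro because its strong withdrawal should outweigh its weak lone-pair return. The trifluoromethyl group should give the highest barrier because it would withdraw with no conjugative return.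

Now the barriers. What follows is electronic energy at ωB97M-V/def2-TZVP on geometries from B3LYP-D3(BJ)/def2-SVP in the gas phase wherever nothing else is named, with each barrier counted from the reactant at its lowest located minimum. The blind forecast that the barriers would rise in the order the 4-methoxyphenyl member, the phenyl member, the chloro member, the methoxycarbonyl member, the fluoro member and the trifluoromethyl member does not hold: in rising order of the barrier in electronic energy above the reactant at its lowest located minimum at ωB97M-V/def2-TZVP//B3LYP-D3(BJ)/def2-SVP in the gas phase: the 4-methoxyphenyl member, 46.5 kcal/mol, and the fluoro member, 47.0 kcal/mol, and the phenyl member, 47.3 kcal/mol, about the same; the chloro member, 50.2 kcal/mol; the trifluoromethyl member, 54.1 kcal/mol, and the methoxycarbonyl member, 54.3 kcal/mol, about the same. The calculation finds a range of 7.8 kcal/mol between the lowest and the highest value of the barrier in electronic energy above the reactant at its lowest located minimum at ωB97M-V/def2-TZVP//B3LYP-D3(BJ)/def2-SVP in the gas phase in the series.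

Does the reaction energy go along with the barrier here? In the calculation, in rising order of the reaction energy in electronic energy between the separate, relaxed molecules of the two sides at ωB97M-V/def2-TZVP//B3LYP-D3(BJ)/def2-SVP in the gas phase: the fluoro member, 0.2 kcal/mol, and the chloro member, 1.1 kcal/mol, and the trifluoromethyl member, 1.2 kcal/mol, about the same; the phenyl member, 2.5 kcal/mol, and the 4-methoxyphenyl member, 2.8 kcal/mol, about the same; the methoxycarbonyl member, 4.2 kcal/mol. Among the six members, in four of the eight pairs that differ in both, the lower barrier in electronic energy above the reactant at its lowest located minimum at ωB97M-V/def2-TZVP//B3LYP-D3(BJ)/def2-SVP in the gas phase goes with the lower reaction energy between the separate, relaxed molecules of the two sides, in the other four with the higher: the two do not go one way together; in three further pairs the barrier differs though the reaction energy does not.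

The next thing to look at is the pair of bonds that break. In the optimised structures, the two aryl groups give lengths of 1.70 Å for C8-C2 and 2.24 Å for C3-O7 at the transition state of the 4-methoxyphenyl member and lengths of 1.72 Å for C8-C2 and 2.23 Å for C3-O7 at the transition state of the phenyl member. The two halogens give lengths of 1.77 Å for C8-C2 and 2.21 Å for C3-O7 at the transition state of the chloro member and lengths of 1.77 Å for C8-C2 and 2.20 Å for C3-O7 at the transition state of the fluoro member. The other two groups give lengths of 1.82 Å for C8-C2 and 2.17 Å for C3-O7 at the transition state of the trifluoromethyl member and lengths of 1.79 Å for C8-C2 and 2.18 Å for C3-O7 at the transition state of the methoxycarbonyl member.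

A further check is how far each bond has come; by bond order is meant the Wiberg bond order in the IAO basis, at B3LYP-D3(BJ)/def2-SVP. Take two members. C8-C2 has covered 27% of the way to its product bond order at the transition state of the 4-methoxyphenyl member, and C3-O7 has covered 71% of the way to its product bond order. C8-C2 has covered 41% of the way to its product bond order at the transition state of the trifluoromethyl member, and C3-O7 has covered 69% of the way to its product bond order. The transition state is central in all six members.

Does the C8-C2 distance at the transition state go along with the barrier? Among the six members, in every pair that differs in both, the lower barrier in electronic energy above the reactant at its lowest located minimum at ωB97M-V/def2-TZVP//B3LYP-D3(BJ)/def2-SVP in the gas phase goes with the shorter C8-C2 distance at the transition state; in three further pairs the barrier differs though that distance does not.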